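The exam question is this: for the step `C/[CH:3]=[CH:7]/[CH:5]=[CH2:9].CC(C)C(=O)[CH:6]=[CH2:4]>>CC(C)C(=O)[C@H:6]1[CH2:9][CH:5]=[CH:7][C@@H:3](C)[CH2:4]1`, how high is the barrier at each level of theory applied to it, and how far does the number differ from one level to the next?

Two bonds form, C9-C6 and C3-C4, and they close the six-membered ring of the product. C9-C5, C7-C3 and C6-C4 each drop to a single bond, and C5-C7 rises to a double bond. The methyl group stands on C3, and the carbonyl group, which carries an isopropyl group, stands on C6. The step drawn here, read from left to right, is a Diels-Alder reaction.

The saddle point and the minima on both sides were optimised at B3LYP-D3(BJ)/def2-SVP in the gas phase. At the saddle point the reacting atoms form a ring of six atoms, and the structure is endo and s-cis, with the oxygen of the carbonyl group on the same side of its bond to C6 as the double bond C6-C4. The levels ωB97X-D/def2-SVP and ωB97X-D/def2-TZVP enter as single points on those geometries.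

Three questions are open. How high is the barrier at the level of the geometries? What does each single point give for it? And how far does each single point stand from the first number? Here the level is B3LYP-D3(BJ)/def2-SVP in the gas phase, energies are told in electronic energy and a barrier is measured from the separated molecules, save where something else is named. For the optimised saddle point, the calculation finds a barrier that comes to 9.1 kcal/mol in electronic energy above the separated molecules at B3LYP-D3(BJ)/def2-SVP in the gas phase. The first single point yields a barrier that comes to 13.2 kcal/mol in electronic energy above the separated molecules at ωB97X-D/def2-SVP//B3LYP-D3(BJ)/def2-SVP in the gas phase. The second single point, on the same structures, brings a barrier that comes to 16.3 kcal/mol in electronic energy above the separated molecules at ωB97X-D/def2-TZVP//B3LYP-D3(BJ)/def2-SVP in the gas phase.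

The two ends of the step can be set against each other in the same way. Optimisation itself leads to a reaction energy that comes to -43.3 kcal/mol in electronic energy between the separate, relaxed molecules of the two sides at B3LYP-D3(BJ)/def2-SVP in the gas phase. The first single point yields a reaction energy that comes to -51.4 kcal/mol in electronic energy between the separate, relaxed molecules of the two sides at ωB97X-D/def2-SVP//B3LYP-D3(BJ)/def2-SVP in the gas phase. The second brings a reaction energy that comes to -45.0 kcal/mol in electronic energy between the separate, relaxed molecules of the two sides at ωB97X-D/def2-TZVP//B3LYP-D3(BJ)/def2-SVP in the gas phase.

That leaves the distance between the levels for the barrier, taken in the same order. For the first single point, going from B3LYP-D3(BJ)/def2-SVP to ωB97X-D/def2-SVP//B3LYP-D3(BJ)/def2-SVP, in electronic energy in the gas phase, raises the barrier, counted from the separated molecules, by 4.1 kcal/mol. For the second, going from B3LYP-D3(BJ)/def2-SVP to ωB97X-D/def2-TZVP//B3LYP-D3(BJ)/def2-SVP, in electronic energy in the gas phase, raises the barrier, counted from the separated molecules, by 7.2 kcal/mol.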